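`CC(C)(C)[C:2]1=[C:1](C)[CH2:9][O:8][C:3](=O)[CH2:6]1`

Note to self, start with the drawing: a tert-butyl group sits on C2 and a methyl group on C1, the two carbons of the ring double bond. C6 and C9 are methylene carbons, C3 is the ester carbonyl carbon with its exocyclic oxygen, and O8 is the ring oxygen. The step as drawn: `CC(C)(C)[C:2]1=[C:1](C)[CH2:9][O:8][C:3](=O)[CH2:6]1>>CC(C)(C)[C:2]([C:1](C)=[CH2:9])=[CH2:6].O=[C:3]=[O:8]`. The step drawn here, read from left to right, is a retro-hetero-Diels-Alder loss of carbon dioxide from a 3,6-dihydro-2-pyranone to a diene. Left side: one molecule, `C[C:1]1=[C:2](C(C)(C)C)[CH2:6][C:3](=O)[O:8][CH2:9]1`, a six-membered ring with one ring oxygen and the ester group built into the ring. Right side: two molecules, the diene `[CH2:9]=[C:1](C)[C:2](=[CH2:6])C(C)(C)C` and carbon dioxide `O=[C:3]=[O:8]`. Two bonds break, C6-C3 and C9-O8. C3 and O8 are bonded to each other, and these are the two ring atoms that end up in the carbon dioxide, along with the exocyclic oxygen on C3. O8-C3 rises to a double bond. The other four ring atoms make up the diene's carbon chain, with C6 and C9 as its methylene ends. C6-C2 rises to a double bond. C1-C9 rises to a double bond as well. C2-C1 drops to a single bond, and it is the link in the middle of the diene, between the carbon with the tert-butyl group and the carbon with the methyl group. A reaction energy here is the product side's energy less the reactant side's, taken between the separate, relaxed molecules of the two sides; in this class one molecule becomes two; the geometries, the harmonic frequencies and the energies all come from one level, B3LYP-D3(BJ)/def2-SVP in the gas phase; free energies are for ideal gases at 298.15 K, each species at 1 atm. For this step the calculation gives a reaction energy of 3.2 kcal/mol in electronic energy and of -11.6 kcal/mol in free energy: its correction is -14.8 kcal/mol. By itself the entropy term is -11.9 kcal/mol: each of the two products has translation and rotation of its own, where the one reactant had a single share; the rest of the correction, -2.9 kcal/mol, is zero-point energy and thermal enthalpy. Leaving the class aside and counting all 8,144 computed steps in which one molecule becomes two, none larger than 24 non-hydrogen atoms, the corrections centre on a median of -15.1 kcal/mol, with four in five between -17.1 kcal/mol and -13.3 kcal/mol; where no class is known, take 15.1 kcal/mol off the electronic reaction energy and keep a margin of 2.0 kcal/mol. The margin is too narrow for some kinds of splitting, though, which take off about 18 kcal/mol. Among 492 counted steps of this class the median correction is -14.5 kcal/mol; -15.2 kcal/mol to -13.7 kcal/mol holds four in five; this step's own correction lies inside that range. With the class known, take 14.5 kcal/mol off a further step's electronic reaction energy to get the one in free energy, with a margin of 0.8 kcal/mol, as far as that range reaches from the median; a margin here is on the correction alone, not on the reaction energy's own accuracy. On this step, by the count of molecules alone, 3.2 kcal/mol less 15.1 kcal/mol gives -11.9 kcal/mol, 0.3 kcal/mol from the computed -11.6 kcal/mol: inside the count's margin of 2.0 kcal/mol. The class's rule yields 3.2 kcal/mol less 14.5 kcal/mol, that is -11.3 kcal/mol, and leaves 0.3 kcal/mol to the computed -11.6 kcal/mol: inside the class's margin of 0.8 kcal/mol; of the two rules neither lands nearer.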